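`COC(OC)[N:8]=[C:5]=[N:9]C.C[C:10](=[O:6])[OH:4]`

The bonds to be made and broken, N9-H4, C5-O6 and O4-H4, can be read off the labelled reaction `COC(OC)[N:8]=[C:5]=[N:9]C.C[C:10](=[O:6])[OH:4]>>COC(OC)/[N:8]=[C:5](/[NH:9]C)[O:6][C:10](C)=[O:4]`.

The step drawn here, read from left to right, is an addition of a carboxylic acid to a carbodiimide over a ring of six, giving the O-acylisourea.

On the left stand two molecules. One is the carbodiimide `C[N:9]=[C:5]=[N:8]C(OC)OC`, with C5 as the central carbon of a chain of double bonds running from N8 to N9. N9 carries a methyl group, and N8 carries a carbon that bears two methoxy groups. The other is acetic acid `C[C:10](=[O:6])[OH:4]`, where C10 carries a methyl group, O6 is the doubly bonded oxygen and O4 is the oxygen that holds H4.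

On the right stands one molecule, `C[NH:9]/[C:5](=[N:8]/C(OC)OC)[O:6][C:10](C)=[O:4]`. The former H4 now sits on N9: the O4-H4 bond is lost and N9-H4 forms. The oxygen that ends up on C5 is O6, the doubly bonded one, and C5-O6 is the new bond that joins the two molecules. N9-C5 drops to a single bond. Inside the acid part the double bond changes place: C10-O4 rises to a double bond, and O6-C10 drops to a single bond. O6 is now the bridge between C5 and C10, and O4 is left as a bare carbonyl oxygen on C10.

Throughout this class two molecules become one; each reaction energy is the difference between the separate, relaxed molecules of the two sides: what the product side has, less what the reactant side has; the geometries, the harmonic frequencies and the energies all come from one level, B3LYP-D3(BJ)/def2-SVP in the gas phase; free energies are for ideal gases at 298.15 K, each species at 1 atm.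

For this step the calculation gives a reaction energy of -21.7 kcal/mol in electronic energy and of -5.2 kcal/mol in free energy: its correction is +16.5 kcal/mol.

The entropy term alone comes to +14.5 kcal/mol: the product is one molecule where two moved and turned freely, and that motion is now vibration; the remaining +2.0 kcal/mol of the correction comes from zero-point energy and thermal enthalpy.

Over all 22,021 computed steps in which two molecules become one, whatever their class, none larger than 28 non-hydrogen atoms, the median of the corrections is +18.1 kcal/mol and four in five fall between +16.1 kcal/mol and +19.7 kcal/mol; a step of an unknown class can go by this: add 18.1 kcal/mol to its electronic reaction energy, give or take 2.0 kcal/mol. That count is mostly of cycloadditions, though, and a whole class of any kind can lie outside its margin, often at about 15 kcal/mol.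

+15.1 kcal/mol is the median correction of 49 counted steps of this one class; four in five of them lie from +14.5 kcal/mol to +16.5 kcal/mol; the step told here stands at the upper end of that range.

With the class known, add 15.1 kcal/mol to a further step's electronic reaction energy to get the one in free energy, with a margin of 1.4 kcal/mol, as far as that range reaches from the median; both margins are on the correction between the two kinds of energy, neither on the level's own error.

Here the rule by the count of molecules yields -3.6 kcal/mol and the calculation -5.2 kcal/mol: a gap of 1.6 kcal/mol, inside that rule's margin of 2.0 kcal/mol.

The class's rule on this step: -21.7 kcal/mol plus 15.1 kcal/mol gives -6.6 kcal/mol, 1.4 kcal/mol from the computed -5.2 kcal/mol, inside the class's margin of 1.4 kcal/mol; the nearer estimate is the class's.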